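The reactant `C[C:6](C)([CH:9]=O)[C@@H:7](N)[CH:2]=O` is a chain of four reacting carbons, C9, C6, C7 and C2. C6 is quaternary and carries two methyl groups and the formyl carbon C9. Its neighbour C7 carries an amino group, one hydrogen and the other formyl carbon C2. The products are the enamine `C[C:6](C)=[CH:7]N` and the dialdehyde `O=[CH:9][CH:2]=O`. Reading one side against the other gives the bond changes. C6-C9 breaks. C7-C2 breaks. C9-C2 forms and joins the formyl carbons to each other. C6-C7 rises to a double bond. The reacting atoms form a ring of four atoms at the transition state.

What would one expect from these structures alone? The forecaster reasoned that a four-centre fragmentation of this kind should be electronically unfavourable if all bonds moved evenly, so it expected an uneven path and a costly climb. The forecaster argued that the lone pair of the amino group could push electron density toward C7 while the bond to C2 lengthens, so that C7-C2 would be the weak point and would change before C9-C2. C6 has no such neighbour, and the forecaster thought that C6-C9 would therefore stay intact for longer. It reasoned that this bond would give way once C2 had begun to bind to C9. The transition state was expected to be central. The forecaster pictured the cleavage of C6-C9 as a separate second stage beyond the saddle point, so the path would run in two stages. For the barrier the forecaster judged that the help of the amino group would be limited and that joining two formyl carbons should be expensive.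

Two conventions come before the numbers. For the energies, what follows is electronic energy at B3LYP-D3(BJ)/def2-SVP in the gas phase wherever nothing else is named, with each barrier counted from the minimum at the reactant end of the path. For the electronic structure, the charges are IAO charges and the bond orders are of Wiberg's kind, in the IAO basis.

The walk along the path starts at the reactant end, where the thing to look at is the distance between the formyl carbons and the state of the chain bonds: at 2% of the stretch of the path in which the bonds change the electronic energy at B3LYP-D3(BJ)/def2-SVP in the gas phase is 17.6 kcal/mol above the minimum at the reactant end of the path, with C9-C2 at 2.34 Å (bond order 0.05), C6-C9 at 1.51 Å (0.95), C7-C2 at 1.67 Å (0.86). The next place to stop is the top of the profile, and the same three bonds are read again there. As for its position, the transition state comes at 55% of the stretch of the path in which the bonds change. The geometry at the summit is this: at 55% of the stretch of the path in which the bonds change the electronic energy at B3LYP-D3(BJ)/def2-SVP in the gas phase is 54.9 kcal/mol above the minimum at the reactant end of the path, with C9-C2 at 1.80 Å (bond order 0.59), C6-C9 at 1.60 Å (0.81), C7-C2 at 2.29 Å (0.19). The location of the saddle point: the blind forecast that the transition state would be central holds: judged by how far the bond changes have come, the transition state is central.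

How high is the summit? The path's own level yields a barrier in electronic energy above the minimum at the reactant end of the path at B3LYP-D3(BJ)/def2-SVP in the gas phase that comes to 54.9 kcal/mol. A single-point energy on the same geometries leads to a barrier in electronic energy above the minimum at the reactant end of the path at ωB97M-V/def2-TZVP//B3LYP-D3(BJ)/def2-SVP in the gas phase that comes to 59.9 kcal/mol. On the height of the climb, the blind forecast of 52.0 kcal/mol for the barrier in electronic energy above the minimum at the reactant end of the path at B3LYP-D3(BJ)/def2-SVP in the gas phase was 2.9 kcal/mol too low.

There remains the sequence of the bond changes. For the bond at the quaternary carbon, along the path C6-C9 lags behind C7-C2. Likewise, along the path C6-C9 lags behind C9-C2. The blind forecast that C7-C2 would change before C9-C2 along the path has the numbers leaning in its favour: they put C7-C2 ahead, though not by enough on every measure for a firm call. Concerning the number of stages, the forecast that the path would run in two stages does not hold: along the path the bonds change in one stage.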